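How much does the barrier of `FC(F)(F)/[C:4]([CH+][CH:6]=[CH2:5])=[CH:8]\F>>FC(F)(F)[C:4]1=C[CH+:6][CH2:5][C@@H:8]1F` depend on the calculation behind it?

Start with the bonds. The one bond to be made is C5-C8. C5-C6 drops to a single bond, and C4-C8 drops to a single bond. Nothing breaks outright. As drawn, from left to right, this step is a 4 pi electrocyclic ring closure of a pentadienyl cation.

Read the reactant along its chain of five carbons: C5, C6, an unlabelled carbon, C4, C8. C5 is the methylene end of the chain, bearing two hydrogens, and it is double-bonded to C6, which bears one hydrogen. The unlabelled carbon in the middle bears one hydrogen and the formal positive charge. C4 bears the trifluoromethyl group and no hydrogen, and it is double-bonded to C8. C8, the other end of the chain, bears one fluorine and one hydrogen. The two atoms that have to meet are therefore the chain ends: C5, with only hydrogens on it, and C8, with its fluorine. The trifluoromethyl group stands on C4, right beside the reacting end C8. Both sides of the arrow carry one positive charge.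

The product has a new ring of five carbons. C5 is now a ring methylene, and C8 is a stereocentre bearing fluorine and hydrogen. The one double bond of the ring joins C4, still bearing the trifluoromethyl group, to the unlabelled carbon, and the formal positive charge stands on C6.

Electronic energies in the gas phase, barriers from the reactant at its lowest located minimum; both levels on geometries from B3LYP-D3(BJ)/def2-SVP. At M06-2X/def2-TZVP this step's barrier is 12.8 kcal/mol, at ωB97M-V/def2-TZVP 11.4 kcal/mol: a move by -1.4 kcal/mol. Its class, 188 steps computed alike, has a median of -1.2 kcal/mol for that change, with eight of ten from -1.7 kcal/mol to -0.8 kcal/mol: this step lies inside that span. Add the class's median to a barrier at M06-2X/def2-TZVP: in eight of ten or more of these steps the sum lay within 0.5 kcal/mol of the barrier at ωB97M-V/def2-TZVP; on a next step of the class allow for as much. This step's own sum, 11.6 kcal/mol, misses its barrier at ωB97M-V/def2-TZVP by 0.2 kcal/mol: within the allowance; with nothing added the two barriers lie 1.4 kcal/mol apart; this step is one of the 188 steps counted.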